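The question is how high the barrier of the reaction `C=C/[CH:4]=[N+:9](\C)[CH2-:6].c1cc(C[C:2]#[CH:1])co1>>C=C[C@H:4]1[N:9](C)[CH2:6][C:2](Cc2ccoc2)=[CH:1]1` lies and what its transition state looks like.

A forecaster working blind could see the structures, the bonds that change, the level and the medium; it could see no number of the calculation. The step drawn here, read from left to right, is a 1,3-dipolar cycloaddition of an azomethine ylide to an alkyne. Partner A is `C=C/[CH:4]=[N+:9](/[CH2-:6])C`, which bears C4, C6 and N9, and partner B is `[CH:1]#[C:2]Cc1ccoc1`, which bears C1 and C2.

The drawings show the following. In partner A, N9 carries a methyl group and a formal positive charge, C4 bears a vinyl group, and C6 is a methylene end with a formal negative charge. In partner B, C1 is the terminal carbon of the alkyne, and C2 carries the methylene group that leads to the furan ring. Two bonds form, C4-C1 and C6-C2, and they close a five-membered ring made of C4, N9, C6, C2 and C1. C4-N9 drops to a single bond. In the product, C1 and C2 are joined by a double bond, C4 still bears the vinyl group and N9 still bears the methyl group.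

The forecaster argued that the barrier would depend mainly on the pairing of the frontier orbital of the dipole with the alkyne and on the loss of ylide conjugation. The forecaster reasoned that the saturated spacer gave the alkyne no electron-withdrawing character. The forecaster expected the alkyne to offer only a modest acceptor orbital. The vinyl group on C4 was thought to stabilise the dipole and to make its conjugation costly to disrupt. The forecaster concluded that both effects would push the barrier up.

For the lengths, the forecaster thought that the negative charge on the unsubstituted C6 would stay localised and that C4 would share its charge with the vinyl group. C6 should then be the more nucleophilic end of the dipole. The forecaster expected C6-C2 to be the more advanced contact and C4-C1 to lag with a longer separation. The forecaster judged the reaction strongly exothermic because two sigma bonds would form at the expense of pi bonds. The transition state should therefore sit early on the path, with both forming bonds still long.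

Now to the calculation, which begins with the frontier orbitals of the separate partners. For partner A it places the HOMO of partner A at -4.2 eV at B3LYP-D3(BJ)/def2-SVP and the LUMO of partner A at -0.9 eV at B3LYP-D3(BJ)/def2-SVP. For partner B the computed values are the HOMO of partner B at -6.4 eV at B3LYP-D3(BJ)/def2-SVP and the LUMO of partner B at 0.1 eV at B3LYP-D3(BJ)/def2-SVP. Of the two possible pairings, the gap from the HOMO of partner B to the LUMO of partner A at B3LYP-D3(BJ)/def2-SVP, 5.5 eV, is larger than the gap from the HOMO of partner A to the LUMO of partner B at B3LYP-D3(BJ)/def2-SVP, 4.3 eV.

The next matter is the energy of the step. On the energetics, unless the sentence names something else, read every energy as electronic energy at ωB97M-V/def2-TZVP on geometries from B3LYP-D3(BJ)/def2-SVP in the gas phase and every barrier as measured from the separated molecules. The whole step comes to a -84.6 kcal/mol reaction energy at ωB97M-V/def2-TZVP//B3LYP-D3(BJ)/def2-SVP in the gas phase, in electronic energy, between the separate, relaxed molecules of the two sides. The path runs in one stage. Its saddle point stands at a barrier of 6.5 kcal/mol at ωB97M-V/def2-TZVP//B3LYP-D3(BJ)/def2-SVP in the gas phase, in electronic energy, above the complex of the two partners. The value asked for is a barrier of -0.9 kcal/mol at ωB97M-V/def2-TZVP//B3LYP-D3(BJ)/def2-SVP in the gas phase, in electronic energy, above the separated molecules. The blind forecast of 13.0 kcal/mol for the barrier in electronic energy above the separated molecules at ωB97M-V/def2-TZVP//B3LYP-D3(BJ)/def2-SVP in the gas phase came out 13.9 kcal/mol too high. The separated molecules first bind to a complex that lies 7.4 kcal/mol below them; the saddle point lies above that complex and below the separated molecules: hence the minus sign.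

The geometry of the saddle point comes next. The optimised structure has C4-C1 measuring 2.47 Å at the transition state. The forecast of 2.45 Å for C4-C1 came out 0.02 Å too short, which counts as a hit. The second forming bond appears with C6-C2 measuring 2.38 Å. The forecast of 2.25 Å for C6-C2 came out 0.13 Å too short, which counts as a hit. The optimised product has C4-C1 measuring 1.51 Å at the product end of the path and C6-C2 measuring 1.51 Å.

What remains is how far the bonds have come at the saddle point. The bond orders are of Wiberg's kind, in the IAO basis and the charges are IAO charges, at B3LYP-D3(BJ)/def2-SVP. The two forming bonds show a C4-C1 bond order of 0.20 at the transition state and a C6-C2 bond order of 0.24. Within the dipole the computed structure has a C4-N9 bond order of 1.28 and an N9-C6 bond order of 1.33, and the alkyne carbons share a C1-C2 bond order of 2.61. Between the partners, partner A has given up 0.12 e of charge at the transition state, and partner B has taken up 0.12 e of charge at the transition state. C4-C1 has covered 20% of the way to its product bond order at the transition state, and C6-C2 has covered 23% of the way to its product bond order. At the transition state, C6-C2 and C4-C1 are about equally far along. The two forming bonds have made 21% of their change in bond order on average at the transition state. On the look of the transition state, the blind forecast that the transition state would be early holds: this is an early transition state.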